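`C1COC(/[CH:1]=[CH:4]/[CH2:2][O:3][CH:7]=[CH2:6])O1`

Six atoms make up the ring in which the bonds change, and going around it they run C1, C4, C2, O3, C7, C6; at the transition state this ring is a chair. It closes between C6 and C1, the two ends of an open chain.

The reactant is `C1COC(/[CH:1]=[CH:4]/[CH2:2][O:3][CH:7]=[CH2:6])O1`. Reading along the chain: C6 is a methylene end, double-bonded to C7. C7 carries one hydrogen and is bonded to O3, so C6 and C7 make up a vinyl group on the ether oxygen. On its other side O3 is bonded to C2, a methylene carbon. C2 is bonded to C4, and C4 is double-bonded to C1. Each of C4 and C1 carries one hydrogen, and the C4-C1 double bond is drawn trans, with C2 and the ring substituent on opposite sides.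

That substituent is the only group on the reacting chain. It is a dioxolane, a five-membered ring of three carbons and two oxygens. Its acetal carbon, which carries both ring oxygens and one hydrogen, is bonded directly to C1 and lies outside the ring of six reacting atoms.

In this step a new carbon-carbon bond forms at C6-C1, and O3-C2 breaks. In the same step C7-O3 rises to a double bond, C2-C4 rises to a double bond, C6-C7 drops to a single bond, and C4-C1 drops to a single bond.

The product is `C1COC([C@@H:1]([CH2:6][CH:7]=[O:3])[CH:4]=[CH2:2])O1`. O3 is now the carbonyl oxygen of an aldehyde, with C7 as the aldehyde carbon, and C6 is a methylene between C7 and C1. C4 and C2 make up a vinyl group on C1, with C2 as its methylene end. C1 still carries its hydrogen and the intact dioxolane, and it now also carries the vinyl group and C6. With these four different groups, C1 is the stereocentre drawn in the product.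

A card of this reaction's class is counted over 55 reactions that we have computed ourselves, each with a path that joins its two ends; each is, as drawn, a Claisen-type [3,3]-sigmatropic rearrangement of an allyl vinyl or allyl aryl ether, sulfide or amine; all of them are computed here along the path that passes through a chair-shaped saddle point, start from a 6-substituted allyl vinyl ether, and vary in the (E) group on the end carbon of the allyl part. The level is ωB97M-V/def2-TZVP//B3LYP-D3(BJ)/def2-SVP in the gas phase, the energies are electronic, and a barrier counts from the minimum at the reactant end of the path. From 31.0 kcal/mol to 32.4 kcal/mol run the middle eight tenths of the card's barriers; the median of all is 31.7 kcal/mol. With each member left out in turn, the median of the others misses its barrier by 0.4 kcal/mol on the mean and comes within two kcal/mol for 100% of them. Left out in its turn, this reaction is given 31.7 kcal/mol. The calculation gives a barrier of 31.4 kcal/mol. Among the card's barriers this one lies inside the span that holds eight of ten. The estimate is 0.3 kcal/mol too high; this miss is about as large as the card's mean error, 0.4 kcal/mol. At the saddle point, C6-C1 measures 2.33 Å to 2.39 Å in eight of ten of the card's reactions, 2.37 Å by the card's estimate and 2.34 Å in the calculation; O3-C2 measures 1.92 Å to 2.02 Å in eight of ten of the card's reactions, 1.97 Å by the card's estimate and 1.91 Å in the calculation. As judged by how far its bonds have changed, the saddle point is central.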